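`O=[C:7]1[CH2:5][C:6](c2cccc(Cl)c2)=[C:4](Cl)[CH2:3][O:1]1>>O=[C:7]=[O:1].Clc1cccc([C:6](=[CH2:5])[C:4](Cl)=[CH2:3])c1`

`C[C:6]1=[C:4](Cl)[CH2:3][O:1][C:7](=O)[CH2:5]1>>C[C:6]([C:4](Cl)=[CH2:3])=[CH2:5].O=[C:7]=[O:1]`

One class holds both reactions shown: taken from left to right as drawn, either one is a retro-hetero-Diels-Alder loss of carbon dioxide from a 3,6-dihydro-2-pyranone to a diene.

Both reactions start from one kind of molecule, a six-membered ring holding an ester group, and both end in two molecules, carbon dioxide and an open-chain diene. In the ring of each, O1 is bonded to C3 and to the carbonyl carbon C7, C7 to C5, and C5 to C6. C6 is double-bonded to C4, which carries a chlorine and closes the ring through C3. The right-hand side holds C7 and O1 in the carbon dioxide, and C5, C6, C4 and C3 in the four-carbon chain of the diene, with a double bond at each end of that chain.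

Two bonds break: C5-C7 and C3-O1. No new bond joins atoms that were apart on the left-hand side. C5-C6 rises to a double bond, C4-C3 rises to a double bond, O1-C7 rises to a double bond, and C6-C4 drops to a single bond.

The one change between the members is the group on C6: the 3-chlorophenyl member carries a 3-chlorophenyl ring there, the methyl member a methyl group. On the left-hand side that group sits on a ring carbon of the C6-C4 double bond, on the right-hand side on an inner carbon of the diene. On both sides it stands directly on C6, an atom whose own bonds change, and C6 is next to C5, which loses its bond to C7.

Right-hand side less left-hand side, taken between the separate, relaxed molecules of the two sides: that is either member's reaction energy; the structures of reactants and products were optimised once, at B3LYP-D3(BJ)/def2-SVP, and both levels use them; gas phase and electronic energy are common to the four reaction energies; which member has the lower, that is the more negative, reaction energy is said only for differences above 1.0 kcal/mol.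

The 3-chlorophenyl member's reaction energy at B3LYP-D3(BJ)/def2-SVP amounts to 3.0 kcal/mol, the methyl member's to 3.6 kcal/mol; neither is named as the lower, since 0.6 kcal/mol is too close to call.

The reaction energies at ωB97M-V/def2-TZVP are 1.2 kcal/mol (the 3-chlorophenyl member) and 2.3 kcal/mol (the methyl member); the two differ by 1.1 kcal/mol, with the 3-chlorophenyl member the lower.

Run the methyl member's reaction forwards and the 3-chlorophenyl member's backwards, on paper: the energy of that exchange is the methyl member's reaction energy less the 3-chlorophenyl member's.

From B3LYP-D3(BJ)/def2-SVP to ωB97M-V/def2-TZVP, -1.8 kcal/mol is the shift of the 3-chlorophenyl member's reaction energy and -1.3 kcal/mol that of the methyl member's; the difference was +0.6 kcal/mol and becomes +1.1 kcal/mol: a change of 0.5 kcal/mol.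

For this class the count runs over 387 pairs, which draw on 306 reactions: this change of level shifts a reaction energy by 1.3 kcal/mol and the difference within a pair by 0.4 kcal/mol, median sizes; in eight pairs out of ten the difference changes by at most 1.2 kcal/mol; a lower member is named at B3LYP-D3(BJ)/def2-SVP in 285 pairs; at ωB97M-V/def2-TZVP that member stays lower in 254, gives way in none, and the call is too close in 31; this pair is one of the pairs counted for the class.

For one more pair from the class, the difference at B3LYP-D3(BJ)/def2-SVP is kept as the estimate at ωB97M-V/def2-TZVP, with 1.2 kcal/mol either way covering eight cases out of ten; of the 285 ranked pairs the ranking survives in 254; single reaction energies are shifted at least twice as much, 1.3 kcal/mol against 0.4 kcal/mol in the median; agreement between the two settings is counted; the accuracy of either level is a separate matter.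

This pair's own difference changes by 0.5 kcal/mol between the two settings, within the rule's 1.2 kcal/mol; the call is too close at B3LYP-D3(BJ)/def2-SVP; at ωB97M-V/def2-TZVP the lower reaction energy belongs to the 3-chlorophenyl member.

How often such an estimate holds was counted on some computed cases of the class; for further cases it may hold less often.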